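I read the groups off the drawing and commit to nothing else yet. The step is `CC(C)(C)[C@@H:8]1[C:2](=O)[CH:1]=[C:4]1Cl>>CC(C)(C)/[CH:8]=[C:4](/Cl)[CH:1]=[C:2]=O`. On the left, C8 carries a tert-butyl group and one hydrogen. C2 carries the carbonyl oxygen. C1 carries one hydrogen, and C4 carries the chlorine. The ring as drawn has four carbons. C1 is double-bonded to C4, and C8 links C4 back to C2.

Now the right side. The ring is gone. The chain runs C8, C4, C1, C2, and the oxygen sits at the far end on C2. C8 is double-bonded to C4, and C2 has double bonds to C1 and to the oxygen. The tert-butyl group stands across that C4-C8 double bond from the chlorine, on the same side as C1. The oxygen stays on C2, the chlorine stays on C4, and the tert-butyl group stays on C8. None of those attachments is touched. C1 and C8 each keep their hydrogen.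

As drawn, from left to right, this step is an electrocyclic ring opening of a cyclobutenone to a vinylketene.

Next, the bonds, one at a time. C2-C8 breaks. It is the one bond that breaks, and no bond forms. Once it has gone, the four ring carbons are still joined through C1 and C4, so the ring becomes an open chain. C2-C1 rises to a double bond. C4-C8 rises to a double bond. C1-C4 drops to a single bond. That is my bookkeeping, and I am satisfied with it.

Before any numbers, I set down what one would expect from these structures. The forecaster reasoned that the tert-butyl group must turn as C8 changes its bonding. The forecaster pictured that group turning inward toward C1. The forecaster expected that inward turn to raise the barrier. The forecaster expected the step to release energy, so the transition state should come early. The forecaster reasoned that C2-C8 would be only partly stretched there. The forecaster expected one concerted motion with no intermediate, so the path should run in one stage.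

Now I follow the path, and I fix what I am counting. Unless something else is named, an energy here is an electronic energy at B3LYP-D3(BJ)/def2-SVP in the gas phase, and a barrier is counted from the minimum at the reactant end of the path. The bonds need a convention as well. The charges are IAO charges and the bond orders are of Wiberg's kind, in the IAO basis.

One bond is enough for me to track. The bond to watch is C2-C8, the one that breaks. At 5% of the stretch of the path in which the bonds change the electronic energy at B3LYP-D3(BJ)/def2-SVP in the gas phase is 12.1 kcal/mol above the minimum at the reactant end of the path, with C2-C8 at 1.69 Å (bond order 0.83).

Next question: where is the top of the climb? The transition state lies at 53% of the stretch of the path in which the bonds change. And the breaking bond? C2-C8 is half changed at 45% of that stretch.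

How high is that top? The climb comes out as a barrier in electronic energy above the minimum at the reactant end of the path at B3LYP-D3(BJ)/def2-SVP in the gas phase that comes to 28.5 kcal/mol. Beside it stands a barrier in electronic energy above the minimum at the reactant end of the path at ωB97M-V/def2-TZVP//B3LYP-D3(BJ)/def2-SVP in the gas phase that comes to 31.6 kcal/mol.

Now the height: the blind forecast of 33.0 kcal/mol for the barrier in electronic energy above the minimum at the reactant end of the path at B3LYP-D3(BJ)/def2-SVP in the gas phase came out 4.5 kcal/mol too high.

On where the saddle point stands, the blind forecast that the transition state would be early does not hold: judged by how far the bond changes have come, the transition state is late.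

I move on past the top and check the same bond once more. At 72% of the stretch of the path in which the bonds change the electronic energy at B3LYP-D3(BJ)/def2-SVP in the gas phase is 25.6 kcal/mol above the minimum at the reactant end of the path, with C2-C8 at 2.36 Å (bond order 0.20). The point at 72% of that stretch is not the path's end: its energy stands 21.4 kcal/mol above the minimum at the product end of the path. The step has a 4.2 kcal/mol reaction energy in electronic energy between the minima at the two ends of the path at B3LYP-D3(BJ)/def2-SVP in the gas phase. The blind forecast that the step would release energy does not hold at this level: the step is uphill.

What about the shape of the whole path? The blind forecast that the path would run in one stage holds: the path has a single stage.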